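`CC(C)/[CH:4]=[CH:10]/[N+](=O)[O-].C[C:7](=[O:3])[O:6][OH:9]>>CC(C)[C@H:4]1[C@H:10]([N+](=O)[O-])[O:9]1.C[C:7]([OH:3])=[O:6]`

`CC(C)/[CH:4]=[CH:10]/[N+](=O)[O-].FC(F)(F)[C:7](=[O:3])[O:6][OH:9]>>CC(C)[C@@H:4]1[C@@H:10]([N+](=O)[O-])[O:9]1.FC(F)(F)[C:7]([OH:3])=[O:6]`

Each of the two reactions drawn here, read from left to right, is an epoxidation of an alkene by a peracid (the Prilezhaev reaction).

The single change between the two structures lies at C7, the carbonyl carbon of the peracid: it carries a methyl group in the methyl member and a trifluoromethyl group in the trifluoromethyl member. The alkene partner is one and the same molecule in both, with C4 and C10 joined by a double bond, an isopropyl group on C4 and a nitro group on C10. In each peracid, C7 holds the carbonyl oxygen O3 and the single-bonded O6; O6 is joined to O9, which carries H9.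

The drawn change is the same for both members. O9 passes from the peracid to the alkene: C4-O9 and C10-O9 form, and O9-O6 breaks. H9 passes to the carbonyl oxygen: O9-H9 breaks and H9-O3 forms. C4-C10 drops to a single bond, C7-O3 drops to a single bond, and O6-C7 rises to a double bond. The varied group is bonded to C7, and C7 stands in none of the bonds that form or break; its neighbours O3 and O6 each do.

One product is an epoxide, a three-membered ring with one oxygen. The isopropyl group stays on C4 and the nitro group on C10. The other product is a carboxylic acid, with O6 as its carbonyl oxygen and the former H9 on O3: acetic acid in the methyl member, trifluoroacetic acid in the trifluoromethyl member.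

All barriers here are electronic energies in the gas phase; both levels are asked on one set of geometries, optimised at B3LYP-D3(BJ)/def2-SVP; the zero of both barriers is the separated molecules; two barriers that lie 1.0 kcal/mol or less apart count as too close to call.

At B3LYP-D3(BJ)/def2-SVP the calculation gives 15.7 kcal/mol for the methyl member and 11.0 kcal/mol for the trifluoromethyl member; the gap is 4.7 kcal/mol, and the lower barrier is the trifluoromethyl member's.

The methyl member's barrier stands at 19.1 kcal/mol and the trifluoromethyl member's at 13.8 kcal/mol at B3LYP-D3(BJ)/def2-TZVP; the trifluoromethyl member's is the lower by 5.3 kcal/mol.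

The methyl member's barrier moves by +3.4 kcal/mol from B3LYP-D3(BJ)/def2-SVP to B3LYP-D3(BJ)/def2-TZVP, the trifluoromethyl member's by +2.8 kcal/mol; with its sign, as the trifluoromethyl member's barrier less the methyl member's, the gap reads -4.7 kcal/mol and then -5.3 kcal/mol: a move of 0.6 kcal/mol.

Over 551 counted pairs, made of 404 reactions of this class, 1.8 kcal/mol is the median size of a barrier's move and 0.5 kcal/mol that of a gap's; eight of ten gaps move by 1.0 kcal/mol or less; counted over the 390 pairs whose gap is called at B3LYP-D3(BJ)/def2-SVP: the same order at B3LYP-D3(BJ)/def2-TZVP in 355, the other order in none, too close to call in 35; the count holds this pair too.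

If a further pair of this class is in question, the gap at B3LYP-D3(BJ)/def2-TZVP is usually found within 1.0 kcal/mol of the gap at B3LYP-D3(BJ)/def2-SVP; a single barrier is another matter: its median move, 1.8 kcal/mol, is at least twice the gap's, 0.5 kcal/mol; what is counted is how the change of level carries through a pair, not the error of either level.

Here the gap moves by 0.6 kcal/mol and so lies within the 1.0 kcal/mol that eight of ten keep; the pair's order holds: the trifluoromethyl member has the lower barrier at B3LYP-D3(BJ)/def2-SVP and at B3LYP-D3(BJ)/def2-TZVP.

How often such an estimate holds was counted on some computed cases of the class; for further cases it may hold less often.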